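`FC(F)(F)C(F)(F)[CH:8]=[CH2:5].C[C:3](=[O:7])[O:4][OH:6]>>FC(F)(F)C(F)(F)[C@@H:8]1[CH2:5][O:6]1.C[C:3]([OH:7])=[O:4]`

`FC(F)(F)C(F)(F)[CH:8]=[CH2:5].FC(F)(F)[C:3](=[O:7])[O:4][OH:6]>>FC(F)(F)C(F)(F)[C@@H:8]1[CH2:5][O:6]1.FC(F)(F)[C:3]([OH:7])=[O:4]`

Read from left to right, both reactions drawn here are of one class: each is an epoxidation of an alkene by a peracid (the Prilezhaev reaction).

What stays the same in both: the alkene and the reacting core of the peracid. The alkene is terminal, with C5 a methylene end double-bonded to C8, and C8 carrying a pentafluoroethyl chain. In the peracid, the carbonyl carbon C3 is double-bonded to O7 and single-bonded to O4; O4 is joined to O6, and O6 carries H6. The bond changes are common to the methyl member and the trifluoromethyl member. C5-O6 and C8-O6 form, so O6 bridges the two alkene carbons. O6-O4 breaks. O6-H6 breaks and H6-O7 forms, so the hydrogen ends up on the old carbonyl oxygen. As drawn, C5-C8 drops to a single bond, C3-O7 drops to a single bond, and O4-C3 rises to a double bond.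

The one change is the group on C3: a methyl group in the methyl member, a trifluoromethyl group in the trifluoromethyl member. No bond to C3 forms or breaks as drawn, though both of its bonds to oxygen change order. O4, next to C3, is the atom that loses O6. Two bonds lie between C3 and O6, and the alkene carbons are further off.

The epoxide product is the same in both: a three-membered ring of two carbons and one oxygen, with the pentafluoroethyl chain on it. The other product is acetic acid for the methyl member and trifluoroacetic acid for the trifluoromethyl member.

The geometries come from B3LYP-D3(BJ)/def2-SVP for both kinds of energy, the harmonic frequencies from the same level; at 1.0 kcal/mol or less a gap counts as too close to call; the level and the medium stay the same throughout: B3LYP-D3(BJ)/def2-SVP, in the gas phase; a barrier means, for both members, the height above the separated molecules; 298.15 K and 1 atm, ideal gas, are the conditions of the free energies; two freely moving molecules have become one body at the saddle point, which trades translation and rotation for vibration, and the free energy counts this trade where the electronic energy does not. For the methyl member the barrier in electronic energy is 17.9 kcal/mol, for the trifluoromethyl member it is 13.4 kcal/mol: the two lie 4.5 kcal/mol apart, and the trifluoromethyl member has the lower barrier. The methyl member comes to a barrier of 28.0 kcal/mol in free energy, the trifluoromethyl member to one of 23.9 kcal/mol; the trifluoromethyl member's is the lower by 4.1 kcal/mol. From electronic energy to free energy the methyl member's barrier moves by +10.1 kcal/mol and the trifluoromethyl member's by +10.5 kcal/mol: the gap (the trifluoromethyl member's barrier less the methyl member's) goes from -4.5 kcal/mol to -4.1 kcal/mol and so moves by 0.4 kcal/mol. With 551 pairs of 404 reactions of this class counted, a barrier's move has a median size of 10.9 kcal/mol, a gap's move one of 0.3 kcal/mol, and eight of ten gaps move by no more than 0.8 kcal/mol; where the gap is called in electronic energy, in 390 pairs, the order holds in free energy in 361, turns in none and is too close to call in 29; this pair is among those counted. As for a further pair of this class, the gap in electronic energy stands for the gap in free energy, give or take 0.8 kcal/mol in eight cases of ten; a barrier by itself moves by 10.9 kcal/mol in the median, at least twice as far as a gap (0.3 kcal/mol); what is counted is what the change of the kind of energy does to a pair's gap, not the error of the harmonic treatment. This pair's own move of the gap, 0.4 kcal/mol, lies within the 0.8 kcal/mol that covers eight cases of ten; the order of the two holds, with the trifluoromethyl member the lower in electronic energy as in free energy.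

How often such an estimate holds was counted on some computed cases of the class; for further cases it may hold less often.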